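Bonds to make and break in `C#[C:8][C:1](=O)[NH:2][C:7](N)=O>>C#[C:8][C:7](N)=O.O=[C:1]=[NH:2]`: C7-C8 forms, C1-C8 and N2-C7 break, and N2-C1 rises to a double bond. A class here gathers steps in which the same bonds change; in this step a carbon-carbon bond forms, a carbon-carbon bond breaks, a carbon-nitrogen bond breaks and a carbon-nitrogen single bond becomes a double bond; its fellow members are steps that start from one molecule, from two public data sets, recomputed here. Of a structure only the changing bonds, and which of them have an atom in common, decide on membership; 10 non-hydrogen atoms is the largest member's size.

The reactant is one open chain, with no ring as drawn. At one end sits an ethynyl group, attached through its inner carbon C8 to the carbonyl carbon C1. C1 bears a carbonyl oxygen and is joined to N2, a nitrogen with one hydrogen that links the two carbonyl carbons. C7 is the second carbonyl carbon: it bears its own oxygen and a terminal amino group, and the stretch from N2 through C7 to that amino nitrogen is a urea unit. Note for later: at the saddle point, the reacting atoms C1, N2, C7 and C8 form a ring of four atoms.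

Two molecules come out. In propiolamide, C7 now carries the ethynyl group through C8, next to its oxygen and amino group. The other is isocyanic acid, in which C1 is doubly bonded to both N2 and its oxygen.

Barriers from the minimum at the reactant end of the path, in electronic energy, in the gas phase, on geometries optimised at B3LYP-D3(BJ)/def2-SVP. From B3LYP-D3(BJ)/def2-SVP to ωB97M-V/def2-TZVP this step's barrier goes from 75.5 kcal/mol to 79.8 kcal/mol: by +4.3 kcal/mol. The class's own record, 162 steps computed alike: a median move of +2.0 kcal/mol, eight of ten from -2.4 kcal/mol to +4.5 kcal/mol: this step lies inside that span. The class moves by +2.0 kcal/mol in the median, by less than its allowance; on a single step the median may help or not; for a next step computed alike expect the barrier at ωB97M-V/def2-TZVP within 4.4 kcal/mol of its barrier at B3LYP-D3(BJ)/def2-SVP plus the class's median: the sum lay that near in eight of ten or more of the steps counted. For this step the sum of 75.5 kcal/mol and the median is 77.5 kcal/mol; the barrier at ωB97M-V/def2-TZVP is 79.8 kcal/mol, 2.3 kcal/mol away, within the allowance; without the median the distance is 4.3 kcal/mol. The 162 steps counted include this step.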